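At the reactant end of the path stand the two molecules on the left of this scheme: `Fc1ccc([C:7]#[N+:5][CH2-:9])cc1.CCOC(=O)[C:3]#[CH:8]>>CCOC(=O)[C:3]1=[CH:8][C:7](c2ccc(F)cc2)=[N:5][CH2:9]1`. In the fluorinated molecule, C7 carries a fluorophenyl ring and is joined by a triple bond to N5, and N5 is joined to the methylene carbon C9. The drawing puts a positive formal charge on N5 and a negative one on C9. In the other molecule, C3 carries the ethyl ester group and is joined by a triple bond to C8, a terminal carbon that bears one hydrogen.

Read across the arrow, two bonds form: C7-C8 and C9-C3. Each of them joins one end of the chain C7, N5, C9 to one end of the unit C3, C8. The product holds a five-membered ring. Its atoms run C3, C8, C7, N5, C9, and both C8-C3 and C7-N5, triple on the left, are drawn double on the right. The ester group stands on C3, next to C9, and the fluorophenyl ring stands on C7, next to C8.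

The step drawn here, read from left to right, is a 1,3-dipolar cycloaddition of a nitrile ylide to an alkyne.

Following the path means watching two pairs of atoms, C7 with C8 and C9 with C3, and the energy along the way. Energies are given in electronic energy at B3LYP-D3(BJ)/def2-SVP in the gas phase and a barrier is counted from the complex of the two partners, unless something else is named. Here by bond order is meant the Wiberg bond order in the IAO basis.

How far apart are C7 and C8, and C9 and C3, at the start of the stretch in which the bonds change? 1% into the stretch of the path in which the bonds change, the electronic energy at B3LYP-D3(BJ)/def2-SVP in the gas phase stands at 2.6 kcal/mol above the complex of the two partners; C7-C8 is 2.63 Å long (bond order 0.10), C9-C3 is 2.97 Å long (0.05).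

Where along the path lies the transition state? The transition state is reached at 24% of the stretch of the path in which the bonds change.

How high does the path climb to reach it? The calculation gives a 3.8 kcal/mol barrier at B3LYP-D3(BJ)/def2-SVP in the gas phase, in electronic energy, above the complex of the two partners. Beside that barrier stands a 6.1 kcal/mol barrier at ωB97M-V/def2-TZVP//B3LYP-D3(BJ)/def2-SVP in the gas phase, in electronic energy, above the complex of the two partners.

Does this transition state count as early or late? Early or late is judged here by the bond orders: on average the two forming bonds have come 15% of their way at the transition state (early under 40%, late over 60%), which makes it early; the place on the way, in per cent of the stretch, is a second measure.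

The path runs in one stage.

How long are C7-C8 and C9-C3 near the close of the stretch? 96% into the stretch of the path in which the bonds change, the electronic energy at B3LYP-D3(BJ)/def2-SVP in the gas phase stands at 66.8 kcal/mol below the complex of the two partners; C7-C8 is 1.60 Å long (bond order 1.02), C9-C3 is 1.59 Å long (0.94). The point at 96% of that stretch is not the path's end: its energy stands 28.0 kcal/mol above the minimum at the product end of the path. The step as drawn has a -94.8 kcal/mol reaction energy at B3LYP-D3(BJ)/def2-SVP in the gas phase, in electronic energy, between the minima at the two ends of the path.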